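The reaction as drawn is `c1c(-c2ccc([C@H]3C[C@@H](C3)[N:9]3[C@H](C)CCC3)cc2)ccc(c1)C#N.[CH3:3][Cl:6]>>C[C@@H]1CCC[N@+:9]1([C@H]1C[C@H](c2ccc(-c3ccc(C#N)cc3)cc2)C1)[CH3:3].[Cl-:6]`. The substrate holds a five-membered saturated ring with a methyl group on one carbon, and a four-membered all-carbon ring. That all-carbon ring carries two linked benzene rings, and the outer benzene ring ends in a cyano group. N9 is a member of the methyl-bearing ring, with the methyl-bearing carbon as a direct neighbour, and N9 is also bonded to a carbon of the all-carbon ring. C3 bears three hydrogens and Cl6. The drawing shows a substitution of halide by a tertiary amine. N9-C3 forms and C3-Cl6 breaks. In the products, N9 has a positive formal charge and Cl6 a negative one.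

How high is the barrier of this step? Which kind of energy does a quoted figure refer to, and from where is it counted?

A figure needs a convention: counting starts at the separate molecules, with gas-phase electronic energy, unless said otherwise. The energies and coordinates stem from OrbMol v2, which is a neural network potential. For this saddle point the calculation finds a 26.3 kcal/mol barrier, in electronic energy, above the isolated molecules. The barrier rests on a single starting conformer.

What becomes of that figure when the kind of energy changes? In the treatment of low modes after Grimme, the entropy of each vibration lies between that of a harmonic oscillator and that of a free rotor, the softer the vibration the closer to the rotor, while zero-point energy and enthalpy stay harmonic. The same saddle point then carries a 39.7 kcal/mol barrier, in free energy (low modes treated after Grimme, 298 K, 1 atm), above the isolated molecules. Set beside the first figure, the barrier from the separate molecules rises by 13.4 kcal/mol once free energy is used instead of electronic energy.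

From where is a barrier counted when two partners meet? For this saddle point the calculation also gives a 29.9 kcal/mol barrier, in electronic energy, above the two partners' complex. The electronic barrier is 3.6 kcal/mol higher from the complex of the two partners than from the separated molecules. The free-energy counterpart is a 33.4 kcal/mol barrier, in free energy, above the complex of the two partners. The potential mimics ωB97M-V/def2-TZVPD.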